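The two molecules are `C[NH:9][OH:6]` and `C[C:8](O)=[O:4]`. In the first, N9 carries a methyl group, the hydrogen H9 and the oxygen O6, and O6 carries H6. In the second, C8 carries a methyl group, a hydroxyl group and the doubly bonded oxygen O4. The products are `C[N:9]=[O:6]` and `C[CH:8](O)[OH:4]`.

Which bonds must change? N9-H9 breaks and O6-H6 breaks. H9-C8 forms and H6-O4 forms. N9-O6 rises to a double bond, and C8-O4 drops to a single bond. The atoms N9, H9, C8, O4, H6 and O6 make a ring of six atoms at the transition state, so both hydrogens can pass across within the same step.

What would one expect from the structures alone? The forecaster reasoned that the hydroxyl group on C8 should make this carbon a poor taker of a hydride. It thought that the hydrogen on N9 would be a weak hydride to give. The barrier was therefore expected to be high. The forecaster judged that the products should lie above the reactants, so that the transition state would come late. It reasoned that the shift of H6 between the two oxygens should be the easy part, so that H6-O4 would change before N9-H9. The forecaster pictured a path that would cross one transition state but run in two stages.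

Some conventions are needed to follow the path. For the energies, the level is B3LYP-D3(BJ)/def2-SVP in the gas phase and the energies are given in electronic energy, unless something else is named; a barrier is counted from the complex of the two partners. For the bonds, by bond order is meant the Wiberg bond order in the IAO basis, by charge the IAO charge.

Where do the two hydrogens stand at the top of the path? The calculation gives that at 48% of the stretch of the path in which the bonds change the electronic energy at B3LYP-D3(BJ)/def2-SVP in the gas phase is 47.8 kcal/mol above the complex of the two partners, with H9-C8 at 1.31 Å (bond order 0.45), H6-O4 at 1.05 Å (0.63), N9-H9 at 1.30 Å (0.45), O6-H6 at 1.43 Å (0.24). As for its place, the transition state comes at 48% of the stretch of the path in which the bonds change.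

How high is the top? The calculation gives a 47.8 kcal/mol barrier in electronic energy above the complex of the two partners at B3LYP-D3(BJ)/def2-SVP in the gas phase. On the same geometry, the second level gives a 55.9 kcal/mol barrier in electronic energy above the complex of the two partners at ωB97M-V/def2-TZVP//B3LYP-D3(BJ)/def2-SVP in the gas phase. On the height, the blind forecast of 38.0 kcal/mol for the barrier in electronic energy above the complex of the two partners at B3LYP-D3(BJ)/def2-SVP in the gas phase came out 9.8 kcal/mol too low.

How do the four bonds to hydrogen compare at the top? For the pair around H6, H6-O4 and O6-H6 are about equally far along at the transition state. Across the ring, H6-O4 is further along than H9-C8 at the transition state, and O6-H6 is further along than N9-H9 at the transition state.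

Where along the path does each bond pass its midpoint? For H6, H6-O4 is half changed at 36% of the stretch of the path in which the bonds change, and O6-H6 is half changed at 37% of that stretch. For H9, H9-C8 is half changed at 48% of that stretch, and N9-H9 is half changed at 48% of that stretch. On the sequence, the blind forecast that H6-O4 would change before N9-H9 along the path has the numbers leaning in its favour: they put H6-O4 ahead, though not by enough on every measure for a firm call.

On the position of the transition state, the forecast that the transition state would be late holds: judged by how far the bond changes have come, the transition state is late.

Does the path divide into parts? On its shape, the forecast that the path would run in two stages does not hold: the path runs in one stage.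

What remains to look at beyond the top is how H9 stands between N9 and C8, and how H6 stands between the two oxygens. On the product side the calculation gives that at 74% of the stretch of the path in which the bonds change the electronic energy at B3LYP-D3(BJ)/def2-SVP in the gas phase is 43.5 kcal/mol above the complex of the two partners, with H9-C8 at 1.14 Å (bond order 0.75), H6-O4 at 1.00 Å (0.75), N9-H9 at 1.60 Å (0.17), O6-H6 at 1.65 Å (0.11).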